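`F/[CH:7]=[CH:1]/[CH:2]=[CH2:4].COC(=O)[C:3](Cl)=[CH2:9]`

Six carbons make up the ring of reacting atoms at the saddle point: C7, C1, C2 and C4 from the diene `C=C/C=C/F`, and C9 and C3 from the alkene `C=C(Cl)C(=O)OC`. With labels the whole step is `F/[CH:7]=[CH:1]/[CH:2]=[CH2:4].COC(=O)[C:3](Cl)=[CH2:9]>>COC(=O)[C@:3]1(Cl)[C@@H:7](F)[CH:1]=[CH:2][CH2:4][CH2:9]1`.

The drawn structures tell the bookkeeping. C4-C9 forms, and C7-C3 forms as well. C2-C1, single in the diene, rises to a double bond. C4-C2 drops to a single bond. C1-C7 drops to a single bond, and C9-C3 drops to a single bond too. The fluorine stays on C7, and C3 keeps both its chlorine and its methyl ester group, so the two substituted carbons end up as neighbours in the cyclohexene `COC(=O)[C@@]1(Cl)CCC=C[C@@H]1F`. The diene reacts in its s-cis shape, and the saddle point located is the exo one.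

What I want as a synthetic chemist is the height of the hill and the energy that is released. A calculated value always belongs to some method, though. The saddle point, the two starting molecules and the product were each optimised once, at B3LYP-D3(BJ)/def2-SVP, and each further method was then applied to those same structures. How high is the barrier at the method of the geometries? What do the others say, and how far do they stand from it?

A word on conventions: energies are given in electronic energy at B3LYP-D3(BJ)/def2-SVP in the gas phase, unless something else is named, and a barrier is counted from the separated molecules. For the method of the geometries the result is a barrier of 9.4 kcal/mol in electronic energy above the separated molecules at B3LYP-D3(BJ)/def2-SVP in the gas phase. The product side comes with a -47.2 kcal/mol reaction energy in electronic energy between the separate, relaxed molecules of the two sides at B3LYP-D3(BJ)/def2-SVP in the gas phase.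

Next I take the level that carries the same name minus its added correction term. Here the hill is a barrier of 19.5 kcal/mol in electronic energy above the separated molecules at B3LYP/def2-SVP//B3LYP-D3(BJ)/def2-SVP in the gas phase. Put as a difference, in electronic energy in the gas phase, the change from B3LYP-D3(BJ)/def2-SVP to B3LYP/def2-SVP//B3LYP-D3(BJ)/def2-SVP raises the barrier, counted from the separated molecules, by 10.1 kcal/mol. For the product the calculation finds a -37.8 kcal/mol reaction energy in electronic energy between the separate, relaxed molecules of the two sides at B3LYP/def2-SVP//B3LYP-D3(BJ)/def2-SVP in the gas phase.

Then comes a different method with the same basis set. It yields a barrier of 14.1 kcal/mol in electronic energy above the separated molecules at ωB97X-D/def2-SVP//B3LYP-D3(BJ)/def2-SVP in the gas phase, and in electronic energy in the gas phase, the change from B3LYP-D3(BJ)/def2-SVP to ωB97X-D/def2-SVP//B3LYP-D3(BJ)/def2-SVP raises the barrier, counted from the separated molecules, by 4.7 kcal/mol. Ring closure is worth a -53.4 kcal/mol reaction energy in electronic energy between the separate, relaxed molecules of the two sides at ωB97X-D/def2-SVP//B3LYP-D3(BJ)/def2-SVP in the gas phase.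

The remaining level differs in both method and basis set. Its answer for the product is a -49.5 kcal/mol reaction energy in electronic energy between the separate, relaxed molecules of the two sides at M06-2X/6-311+G(d,p)//B3LYP-D3(BJ)/def2-SVP in the gas phase. For the hill it returns a barrier of 13.8 kcal/mol in electronic energy above the separated molecules at M06-2X/6-311+G(d,p)//B3LYP-D3(BJ)/def2-SVP in the gas phase. Against the starting value, in electronic energy in the gas phase, the change from B3LYP-D3(BJ)/def2-SVP to M06-2X/6-311+G(d,p)//B3LYP-D3(BJ)/def2-SVP raises the barrier, counted from the separated molecules, by 4.4 kcal/mol.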